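Which bonds have to be made and broken, and between which labelled atoms, in `C[N-:7][N+:4]#[C:6]c1ccc(F)cc1.C=[C:1]=[CH2:9]>>C=[C:1]1[C:6](c2ccc(F)cc2)=[N:4][N:7](C)[CH2:9]1`? As drawn, from left to right, this step is a 1,3-dipolar cycloaddition of a nitrile imine to an alkene. Two bonds form, C6-C1 and N7-C9, and each one joins an atom of the left-hand molecule to an atom of its partner.

Take the left-hand molecule. What is it built from? Its reacting part is a row of three atoms: N7, N4 and C6. N7 carries a methyl group and the formal negative charge. N4, in the middle, carries the formal positive charge and is drawn with a triple bond to C6. C6 carries a phenyl ring, and that ring has a fluorine at the position opposite the point of attachment.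

Now the partner. What do you see there? An allene: three carbons in a row, joined by two double bonds. C1 is the central carbon and bears no hydrogen. C9 is one of the two methylene ends. The other end has no label, and its double bond to C1 is drawn on both sides of the arrow.

Which atoms meet? C6 joins the central carbon C1, and N7 joins the methylene end C9. What gives way? C1-C9 drops to a single bond. C6-N4 is drawn triple on the left and double on the right.

What is new in the product? A five-membered ring of C1, C6, N4, N7 and C9, with the formal charges gone. C1 now bears the ring's outer methylene, C6 the fluorophenyl group, N7 its methyl group, and C9 two hydrogens.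

Gas phase, electronic energies, barriers from the separated molecules; the geometries come from B3LYP-D3(BJ)/def2-SVP. This step's barrier reads 12.7 kcal/mol at B3LYP/def2-SVP and 5.5 kcal/mol at B3LYP-D3(BJ)/def2-SVP, a move by -7.2 kcal/mol. Over 173 steps of the class, computed alike, that change has a median of -6.6 kcal/mol; its middle eight tenths run from -7.9 kcal/mol to -5.7 kcal/mol: this step lies inside that span. For a next step of this class computed alike: add the class's median to the barrier at B3LYP/def2-SVP and allow for 1.3 kcal/mol: so near the sum came to the barrier at B3LYP-D3(BJ)/def2-SVP in eight of ten or more of these steps. Tried on this step: 6.1 kcal/mol expected, 5.5 kcal/mol found at B3LYP-D3(BJ)/def2-SVP: off by 0.6 kcal/mol, inside the allowance.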